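Let us put the step on the board as drawn: `N[C:6](=O)[CH:5]1[C:1](=O)[O:8][NH:7]1>>N[C:6](=O)/[C:1]([O-])=[CH:5]\[NH+:7]=[O:8]`. On the left we have a four-membered ring holding a ring carbonyl, a ring oxygen, a nitrogen with its hydrogen and a carbon that bears a primary amide group. On the right the ring is open, with an enolate oxygen and a protonated nitroso end. C1-C6 forms, while C1-O8 and C5-C6 break. Is it the carbon of the ring carbonyl whose charge turns more negative than any other on the way to the transition state?

Atom by atom, the IAO charge, at B3LYP-D3(BJ)/def2-SVP, in e at the reactant end of the path, then at the transition state, then at the product end: N7 -0.22, -0.05, 0.20; O8 -0.26, -0.32, -0.39; C1 0.52, 0.39, 0.30; C6 0.43, 0.38, 0.40; C5 -0.14, -0.07, -0.16.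

C1 is the carbonyl carbon of the ring, bonded to the ring oxygen on one side and to the amide-bearing carbon on the other, and among the labelled atoms C1 has become more negative by 0.13 e on the way to the transition state, more than any other. N7 is the ring nitrogen, placed between that ring oxygen and the substituted carbon, and on the way to the transition state N7 has become more positive by 0.17 e: the largest such shift among the labelled atoms. By the transition state about half of the shift in charge on the labelled atoms has taken place.

The Wiberg bond orders (IAO basis, at B3LYP-D3(BJ)/def2-SVP) of the bonds that change, again at the reactant end of the path, the transition state and the product end: C1-C6 0.01, 0.42, 0.89; C1-O8 1.08, 0.70, 0.03; C5-C6 0.92, 0.18, 0.00; N7-O8 0.94, 1.03, 1.41; C5-N7 1.00, 1.37, 1.47. As drawn, C1-C5 also goes from single to double and the ring carbonyl's C=O from double to single, though neither is included in these values or in the sums below.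

C5-C6 is the bond that ties the amide carbon to the ring, and C1-O8 is the ester-type bond of the ring; in the calculation, of the bonds that form or break, C5-C6, which breaks, has come furthest at the transition state, 81% of its change in bond order, and C1-O8, which breaks, least, 36%. Added up over the changing bonds that end at one atom, the Wiberg orders at the reactant end of the path, at the transition state and at the product end come to: C1 (C1-C6 and C1-O8): 1.09, 1.12, 0.92, at the transition state neither lowest nor highest by as much as 0.10; N7 (N7-O8 and C5-N7): 1.94, 2.40, 2.88, at the transition state neither lowest nor highest by as much as 0.10.

For the migration of the amide group across the ring carbons we arrive at a barrier in electronic energy above the minimum at the reactant end of the path at ωB97M-V/def2-TZVP//B3LYP-D3(BJ)/def2-SVP in the gas phase that comes to 60.1 kcal/mol.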